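`FC(F)(F)[C:8]([CH:5]=[CH2:4])=[O:2].C1C[CH:1]=[CH:7]1>>FC(F)(F)[C:8]1=[CH:5][CH2:4][C@@H:7]2CC[C@@H:1]2[O:2]1`

`[CH2:4]=[CH:5][CH:8]=[O:2].C1C[CH:1]=[CH:7]1>>C1C[C@@H:1]2[O:2][CH:8]=[CH:5][CH2:4][C@H:7]12`

The two reactions drawn here belong to one class: read from left to right, each is a hetero-Diels-Alder reaction of a heterodiene with an alkene.

Both reactions share one alkene, cyclobutene, whose C7-C1 double bond lies in a four-membered ring, and one reacting chain of four heterodiene atoms: C4, C5, C8 and O2, with a double bond between C4 and C5 and another between C8 and O2. The heterodiene of the trifluoroacetyl member is trifluoromethyl vinyl ketone; that of the formyl member is propenal. In both, two bonds form in the same step, C4-C7 and O2-C1. C4-C5, C8-O2 and C7-C1 each drop to a single bond, and C5-C8 rises to a double bond. The group that changes is the one on C5: trifluoroacetyl in the trifluoroacetyl member, formyl in the formyl member. Its carbon C8 and oxygen O2 are themselves reacting atoms, so the difference lies at C8, which carries a trifluoromethyl group in the trifluoroacetyl member and a hydrogen in the formyl member. C8 gains no new neighbour; it stands next to O2, which gains the bond to C1. Each product is a bicycle: a new six-membered ring of O2, C8, C5, C4, C7 and C1, fused along C7-C1 to the four-membered ring that remains.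

Gaps of 1.0 kcal/mol or less are left uncalled; each structure is the one optimised in the gas phase, and the solvent model is laid on it by a single point; the numbers compared are electronic energies at B3LYP-D3(BJ)/def2-SVP; the two barriers have one kind of zero: the separated molecules.

In the gas phase, the trifluoroacetyl member has a barrier of 9.9 kcal/mol and the formyl member one of 14.7 kcal/mol; the gap is 4.8 kcal/mol, and the lower barrier is the trifluoroacetyl member's.

In a conductor-like polarizable continuum model of acetonitrile the barrier is 9.9 kcal/mol for the trifluoroacetyl member and 16.1 kcal/mol for the formyl member, a gap of 6.2 kcal/mol with the trifluoroacetyl member as the lower.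

From the gas phase to the conductor-like model of acetonitrile the trifluoroacetyl member's barrier moves by 0.0 kcal/mol and the formyl member's by +1.4 kcal/mol; taken as the formyl member's barrier less the trifluoroacetyl member's, the gap is +4.8 kcal/mol in the gas phase and +6.2 kcal/mol in the conductor-like model of acetonitrile, a move of 1.4 kcal/mol.

For the 110 pairs counted in this class, which 138 reactions make up, the median size of a barrier's move is 1.0 kcal/mol, that of a gap's move 0.5 kcal/mol; 1.3 kcal/mol or less holds for eight of ten gaps; among the 65 pairs with a called gap in the gas phase the order is the same in the conductor-like model of acetonitrile for 63, the other way round for none and too close to call for 2; this pair is among those counted.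

As for a further pair of this class, the gap in the gas phase carries over to the conductor-like model of acetonitrile as it is, within 1.3 kcal/mol in eight cases of ten; against a gap's 0.5 kcal/mol, a barrier's own median move is 1.0 kcal/mol: twice as much or more; none of these numbers says how accurate the continuum model is.

This pair's gap moves by 1.4 kcal/mol, beyond the 1.3 kcal/mol that eight of ten keep; and the order stands: the lower barrier is the trifluoroacetyl member's in the gas phase and in the conductor-like model of acetonitrile.

How often such an estimate holds was counted on some computed cases of the class; for further cases it may hold less often.

Each member's transition state is the exo one; the endo paths are not compared here.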